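A: Look at `CO[C-:6]([CH:9]=[CH2:1])[N+:3]#[C:7]C>>CO[C:6]1=[CH:9][CH2:1][C:7](C)=[N:3]1`. C7-C1 forms, and it is the one new bond of the step. C6-C9 rises to a double bond, C9-C1 drops to a single bond, and N3-C7 drops from a triple to a double bond. No bond breaks outright.

B: What does that leave us with at the end?

A: C1, the methylene end, bonds to C7, the carbon that carries the methyl group. N3 stays bonded to both C6 and C7. The product is `COC1=CCC(C)=N1`, a five-membered ring of four carbons and one nitrogen.

B: And what is varied between the two reactions?

A: One group, the one on C6. In the reactant above it is methoxy. The other member carries 4-(methoxycarbonyl)phenyl there, as in `C=C[C-]([N+]#CC)c1ccc(C(=O)OC)cc1`. Everything else is identical.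

B: The group stands directly on a reacting atom, then. C6 holds the formal negative charge as drawn, and C6-C9 is one of the bonds that change. C7 and C1, the atoms of the new bond, each stand two bonds away from C6.

A: Yes. What do you want to know about the swap?

B: How high is the barrier for each member? How far has C7-C1 come at each transition state? What charge sits on its two atoms there? Where does each step end?

A: Energies, then. What follows is electronic energy at ωB97M-V/def2-TZVP on geometries from B3LYP-D3(BJ)/def2-SVP in the gas phase wherever nothing else is named, with each barrier counted from the reactant at its lowest located minimum. In the calculation, going from the methoxy member to the 4-(methoxycarbonyl)phenyl member raises the barrier in electronic energy above the reactant at its lowest located minimum at ωB97M-V/def2-TZVP//B3LYP-D3(BJ)/def2-SVP in the gas phase by 1.2 kcal/mol, from 7.8 kcal/mol to 9.0 kcal/mol.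

B: And with the method used for the geometries?

A: For that method, the barrier in electronic energy above the reactant at its lowest located minimum at B3LYP-D3(BJ)/def2-SVP in the gas phase for the 4-(methoxycarbonyl)phenyl member, 11.6 kcal/mol, is higher than that for the methoxy member, 10.1 kcal/mol.

B: Now the two transition states. How far has the new bond come in each?

A: By bond order is meant the Wiberg bond order in the IAO basis, by charge the IAO charge, at B3LYP-D3(BJ)/def2-SVP. For the forming bond, the share of its change in bond order that C7-C1 has made at the transition state of the methoxy member, 24%, and that at the transition state of the 4-(methoxycarbonyl)phenyl member, 25%, are about the same. In the optimised structures, the transition state is early in both members.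

B: What about the charges at the two ends of that bond? Start at the methylene end.

A: There, the charge on C1 at the transition state of the 4-(methoxycarbonyl)phenyl member, -0.32 e, is more negative than that at the transition state of the methoxy member, -0.29 e. At the carbon with the methyl group, the charge on C7 at the transition state of the 4-(methoxycarbonyl)phenyl member, 0.08 e, is more positive than that at the transition state of the methoxy member, 0.01 e.

B: Where does each step end, once the ring has closed?

A: With the ring in place, the reaction energy in electronic energy between the separate, relaxed molecules of the two sides at ωB97M-V/def2-TZVP//B3LYP-D3(BJ)/def2-SVP in the gas phase for the methoxy member, -54.4 kcal/mol, is lower than that for the 4-(methoxycarbonyl)phenyl member, -51.9 kcal/mol.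

B: Does the charge on C7 at the transition state go along with the barrier in this pair?

A: In this pair the lower barrier in electronic energy above the reactant at its lowest located minimum at ωB97M-V/def2-TZVP//B3LYP-D3(BJ)/def2-SVP in the gas phase goes with the less positive charge on C7 at the transition state.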